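The reaction as drawn, `COC(=O)[c:2]1[n:3][n:10][cH:6][n:8][n:7]1.c1cncc([C:11]#[CH:5])c1>>COC(=O)[C@@:2]12[N:3]=[N:10][C@@H:6]([N:8]=[N:7]1)[CH:5]=[C:11]2c1cccnc1`, places a methyl ester group on C2, a hydrogen on C6, a pyridine ring on C11 and a hydrogen on C5. The step drawn here, read from left to right, is a Diels-Alder reaction of an azine with an alkyne. The left side holds `COC(=O)[c:2]1[n:3][n:10][cH:6][n:8][n:7]1`, a tetrazine: a six-membered ring of two carbons and four nitrogens. Its atoms run C2, N3, N10, C6, N8, N7 and back to C2, with each carbon bonded to two nitrogens and the nitrogens standing in two adjacent pairs. Beside it stands `[CH:5]#[C:11]c1cccnc1`, a pyridine with an ethynyl group on the ring carbon next but one to the ring nitrogen; C11 is the alkyne carbon bonded to that ring, and C5 is the terminal alkyne carbon. The right side holds one molecule, `COC(=O)[C@:2]12[N:3]=[N:10][C@H:6]([CH:5]=[C:11]1c1cccnc1)[N:8]=[N:7]2`. Two bonds are new there: C2-C11 forms and C6-C5 forms, joining the ester-bearing carbon to the pyridine-bearing carbon and the two hydrogen-bearing carbons to each other. No bond is lost outright. C2-N3 drops to a single bond, as do C2-N7, N8-C6 and N10-C6. N3-N10 rises to a double bond, as does N7-N8. C11-C5, a triple bond on the left, stands as a double bond on the right. The product is a bicycle with C2 and C6 as bridgeheads, linked by three bridges of two atoms each: N3 and N10, N7 and N8, C11 and C5. C2 has four single bonds, to the ester carbon, N3, N7 and C11; C6 has four, to its hydrogen, N8, N10 and C5. The comparison is of electronic energies in the gas phase; one set of geometries, optimised at B3LYP-D3(BJ)/def2-SVP, serves both levels; reaction energies are differences between the separate, relaxed molecules of the two sides. For this step the calculation gives a reaction energy of -30.8 kcal/mol at B3LYP/def2-SVP and of -42.1 kcal/mol at B3LYP-D3(BJ)/def2-SVP: a shift of -11.3 kcal/mol. Within the class, over 182 counted steps, the shift has a median of -8.8 kcal/mol, eight of ten from -11.0 kcal/mol to -6.9 kcal/mol; among those counted, this step lies under that span. With a further step of this class in hand, its reaction energy at B3LYP/def2-SVP less 8.8 kcal/mol stands for the one at B3LYP-D3(BJ)/def2-SVP, allowing 2.2 kcal/mol, that span's farthest reach from its median; the margin is on the shift between the two levels alone, not on how accurate either level is. For this step the rule yields -30.8 kcal/mol less 8.8 kcal/mol, that is -39.6 kcal/mol; the value computed at B3LYP-D3(BJ)/def2-SVP is -42.1 kcal/mol; the difference, 2.5 kcal/mol, is outside the margin; without the median shift the two values lie 11.3 kcal/mol apart.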